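`C1CC([CH2:5]/[CH:6]=[CH:1]\[CH:11]=[CH:7]/[CH:4]=[CH2:10])C1>>C1CC(/[CH:5]=[CH:6]/[CH:1]=[CH:11]\[CH:7]=[CH:4]/[CH3:10])C1`

`Clc1cccc([CH2:5]/[CH:6]=[CH:1]\[CH:11]=[CH:7]/[CH:4]=[CH2:10])c1>>Clc1cccc(/[CH:5]=[CH:6]/[CH:1]=[CH:11]\[CH:7]=[CH:4]/[CH3:10])c1`

Taken from left to right as drawn, the one reaction is a [1,7]-sigmatropic hydrogen shift and so is the other.

Same in both: the cyclobutyl member and the 3-chlorophenyl member are built on one open chain of seven carbons, running C5, C6, C1, C11, C7, C4, C10, and the bond changes sit on those atoms and on H5. Left-hand side, each time: C5 is a saturated carbon holding H5, a second hydrogen and the group, and the far end of the chain, C10, is a methylene end. Right-hand side, each time: C10 is a methyl end, and C5 is a double-bond carbon holding the group and one hydrogen.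

Bond by bond, for both at once. New on the right: H5-C10 forms; C5-C6 rises to a double bond; C1-C11 rises to a double bond; C7-C4 rises to a double bond. Gone from the left: H5-C5 breaks; C6-C1 drops to a single bond; C11-C7 drops to a single bond; C4-C10 drops to a single bond.

The one changed group is the ring on C5: cyclobutyl in the cyclobutyl member, 3-chlorophenyl in the 3-chlorophenyl member. On both sides it is bonded through a ring carbon directly to C5, an atom whose bonds change. The chlorine stands on the ring, two ring bonds away from the carbon bonded to C5.

A reaction energy is, for both members, the difference between the reactant and the product, each at its lowest located minimum, left-hand side subtracted from right-hand side; lower means further towards the negative; at 1.0 kcal/mol or less apart, two reaction energies are too close to call; structures are not part of the comparison: reactants and products are the gas-phase ones in both media; what is compared throughout is the electronic reaction energy at B3LYP-D3(BJ)/def2-SVP.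

Taken in the gas phase, the reaction energy is -3.4 kcal/mol in the cyclobutyl member's case and -7.6 kcal/mol in the 3-chlorophenyl member's; the 3-chlorophenyl member's reaction energy is the lower of the two, by 4.2 kcal/mol.

The cyclobutyl member has a reaction energy of -3.5 kcal/mol in a conductor-like polarizable continuum model of acetonitrile, the 3-chlorophenyl member one of -7.8 kcal/mol; the difference comes to 4.3 kcal/mol, and the lower value belongs to the 3-chlorophenyl member.

The difference, the 3-chlorophenyl member's reaction energy less the cyclobutyl member's, is itself a reaction energy: that of a formal exchange, the 3-chlorophenyl member's reaction run forwards and the cyclobutyl member's run backwards.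

Between the gas phase and the conductor-like model of acetonitrile the shifts in reaction energy are -0.1 kcal/mol for the cyclobutyl member, -0.2 kcal/mol for the 3-chlorophenyl member; with its sign, the difference is -4.2 kcal/mol before and -4.3 kcal/mol after the change, 0.1 kcal/mol apart.

For this class the count runs over 140 pairs, which draw on 63 reactions: one reaction energy shifts by 0.2 kcal/mol and a pair's difference by 0.2 kcal/mol (median sizes); in eight pairs out of ten the difference changes by 0.6 kcal/mol at most; 90 pairs can be ranked in the gas phase, and in the conductor-like model of acetonitrile the ranking is unchanged in 87, reversed in none and lost, as too close, in 3; this pair is part of that count.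

If the pair is a new one of this class, carry the difference in the gas phase over unchanged; eight times out of ten the difference in the conductor-like model of acetonitrile lies within 0.6 kcal/mol of that; the ranking is kept in 87 of 90 ranked pairs; for a single reaction energy the median shift, 0.2 kcal/mol, is not above the 0.2 kcal/mol by which a difference changes; the 0.6 kcal/mol reflects how the differences scatter, not how accurate the continuum model is.

Carried over unchanged, this pair's difference would be off by 0.1 kcal/mol, within the 0.6 kcal/mol allowed; and the 3-chlorophenyl member keeps the lower reaction energy from the gas phase to the conductor-like model of acetonitrile.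

How often such an estimate holds was counted on some computed cases of the class; for further cases it may hold less often.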